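`C1CC1[N+:8](=[CH2:7])[O-:9].FC(F)[C:5]1=[CH:2]CCC1`

What does this step look like, and how far does its barrier differ from one level of theory to the next?

Begin with the ring of reacting atoms at the saddle point: five atoms, C7, N8, O9, C5 and C2, taken from the two molecules in `C1CC1[N+:8](=[CH2:7])[O-:9].FC(F)[C:5]1=[CH:2]CCC1>>FC(F)[C@@:5]12CCC[C@@H:2]1[CH2:7][N:8](C1CC1)[O:9]2`. On the left stand two separate species. One carries a cyclopropyl group on N8, with N8 doubly bonded to the methylene carbon C7 and singly bonded to O9; N8 bears the positive charge and O9 the negative one. The other is a five-membered carbocycle with the double bond C2-C5, a difluoromethyl group on C5 and one hydrogen on C2. The step drawn here, read from left to right, is a 1,3-dipolar cycloaddition of a nitrone to an alkene. The ring that holds the reacting double bond sits under the dipole's middle atom, and the group on that ring's reacting carbon points away from that atom.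

Read the bonds off the two sides. C7-C2 forms and O9-C5 forms, two new bonds, each joining one molecule to the other. C7-N8 drops to a single bond, and C2-C5 drops to a single bond.

That much is in the drawing, and the energies are open. How high does the saddle point lie above the separated molecules? What does each further level do to that number? The saddle point and the minima on both sides were optimised at B3LYP-D3(BJ)/def2-SVP, and every other level here is a single point on those structures. For what comes, the level is B3LYP-D3(BJ)/def2-SVP in the gas phase, the energies are given in electronic energy and a barrier is counted from the separated molecules, unless something else is named.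

Take the shifts before the barriers, one level at a time, with the two levels that share a functional side by side and then the third. Going from B3LYP-D3(BJ)/def2-SVP to M06-2X/6-31G(d)//B3LYP-D3(BJ)/def2-SVP, in electronic energy in the gas phase, raises the barrier, counted from the separated molecules, by 2.1 kcal/mol. The next level keeps that functional and takes the other basis set: going from B3LYP-D3(BJ)/def2-SVP to M06-2X/def2-TZVP//B3LYP-D3(BJ)/def2-SVP, in electronic energy in the gas phase, raises the barrier, counted from the separated molecules, by 7.9 kcal/mol. The third level has a functional of its own, and going from B3LYP-D3(BJ)/def2-SVP to ωB97M-V/def2-TZVP//B3LYP-D3(BJ)/def2-SVP, in electronic energy in the gas phase, raises the barrier, counted from the separated molecules, by 6.7 kcal/mol.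

With the shifts in hand, what are the barriers themselves? One set of structures, the saddle point and the minima on both sides as optimised at B3LYP-D3(BJ)/def2-SVP, gives a barrier in electronic energy above the separated molecules in the gas phase of 5.8 kcal/mol at B3LYP-D3(BJ)/def2-SVP, 7.9 kcal/mol at M06-2X/6-31G(d), 13.7 kcal/mol at M06-2X/def2-TZVP and 12.5 kcal/mol at ωB97M-V/def2-TZVP.

Now the other end of the path. The product is `FC(F)[C@@:5]12CCC[C@@H:2]1[CH2:7][N:8](C1CC1)[O:9]2`, in which C5, O9, N8, C7 and C2 form a ring that shares C2-C5 with the carbocycle. How much energy separates the two sides, level by level? The calculation starts from a reaction energy that comes to -36.8 kcal/mol in electronic energy between the separate, relaxed molecules of the two sides at B3LYP-D3(BJ)/def2-SVP in the gas phase. Next comes a reaction energy that comes to -46.5 kcal/mol in electronic energy between the separate, relaxed molecules of the two sides at M06-2X/6-31G(d)//B3LYP-D3(BJ)/def2-SVP in the gas phase. Then the step shows a reaction energy that comes to -38.5 kcal/mol in electronic energy between the separate, relaxed molecules of the two sides at M06-2X/def2-TZVP//B3LYP-D3(BJ)/def2-SVP in the gas phase. The series closes with a reaction energy that comes to -40.8 kcal/mol in electronic energy between the separate, relaxed molecules of the two sides at ωB97M-V/def2-TZVP//B3LYP-D3(BJ)/def2-SVP in the gas phase.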